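`O=C1CC[N+:2](=[CH2:5])[N-:7]1.C[C:9](CC(F)(F)F)=[O:3]`

Student: If someone quotes the barrier of this step, which number is it?

Tutor: Two new bonds, C5-C9 and N7-O3, have to be made in `O=C1CC[N+:2](=[CH2:5])[N-:7]1.C[C:9](CC(F)(F)F)=[O:3]>>C[C@:9]1(CC(F)(F)F)[CH2:5][N:2]2CCC(=O)[N:7]2[O:3]1`. C5 is the methylene end of the dipole and N7 its negatively charged nitrogen, while C9 and O3 are the carbonyl carbon and oxygen of the partner. C5-N2 drops to a single bond, and C9-O3 drops to a single bond. As drawn, from left to right, this step is a 1,3-dipolar cycloaddition of an azomethine imine to a carbonyl group. This way round is one of two ways in which these two partners could add; calculation alone does not settle which way such partners take in an experiment.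

The saddle point between the two ends has the endo shape. How high does it stand? From which starting point is that height counted? And how far does the figure move when the method or the medium changes?

Any figure needs a convention, and ours is this: the level is ωB97M-V/def2-TZVP//B3LYP-D3(BJ)/def2-SVP in the gas phase, the energies are given in electronic energy and a barrier is counted from the separated molecules, unless something else is named. For this saddle point the calculation gives a barrier of 22.5 kcal/mol in electronic energy above the separated molecules at ωB97M-V/def2-TZVP//B3LYP-D3(BJ)/def2-SVP in the gas phase.

The two partners also form a complex, and that minimum is a starting point of its own. The same saddle point carries a barrier of 32.1 kcal/mol in electronic energy above the complex of the two partners at ωB97M-V/def2-TZVP//B3LYP-D3(BJ)/def2-SVP in the gas phase. How far apart do the two zeros lie with the method used for the geometries? Counted from the complex of the two partners the barrier in electronic energy at B3LYP-D3(BJ)/def2-SVP in the gas phase is 12.6 kcal/mol higher than counted from the separated molecules. One caution: in a basis of this size each partner borrows the other's basis functions once the two are close, which lowers the complex and the transition state by a few kcal/mol against the separated molecules (basis-set superposition).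

Now hold the structures still and change only the method. One set of structures, the saddle point and the minima on both sides as optimised at B3LYP-D3(BJ)/def2-SVP, gives a barrier in electronic energy above the separated molecules in the gas phase of 18.6 kcal/mol at B3LYP-D3(BJ)/def2-SVP, 25.2 kcal/mol at B3LYP/6-31G(d), 17.2 kcal/mol at B3LYP-D3(BJ)/6-31G(d), 24.7 kcal/mol at B3LYP-D3(BJ)/def2-TZVP and 22.5 kcal/mol at ωB97M-V/def2-TZVP. Next, set each alternative against the method of the geometries, one at a time. For the entry without the dispersion term, set against B3LYP-D3(BJ)/def2-SVP, B3LYP/6-31G(d)//B3LYP-D3(BJ)/def2-SVP raises the barrier, counted from the separated molecules, by 6.6 kcal/mol; both barriers are in electronic energy in the gas phase. Adding that term to the same basis, set against B3LYP-D3(BJ)/def2-SVP, B3LYP-D3(BJ)/6-31G(d)//B3LYP-D3(BJ)/def2-SVP lowers the barrier, counted from the separated molecules, by 1.4 kcal/mol; both barriers are in electronic energy in the gas phase. For the triple-zeta basis, set against B3LYP-D3(BJ)/def2-SVP, B3LYP-D3(BJ)/def2-TZVP//B3LYP-D3(BJ)/def2-SVP raises the barrier, counted from the separated molecules, by 6.1 kcal/mol; both barriers are in electronic energy in the gas phase.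

Last comes the medium, so leave the gas phase. The barrier, counted from the separated molecules, rises by 5.0 kcal/mol on the way from the gas phase into a conductor-like polarizable continuum model of acetonitrile, at B3LYP-D3(BJ)/def2-SVP, in electronic energy. In the other model of that solvent, the barrier, counted from the separated molecules, rises by 4.3 kcal/mol on the way from the gas phase into the SMD (solvation model based on density) continuum model of acetonitrile, at B3LYP-D3(BJ)/def2-SVP, in electronic energy. The second solvent comes next: the barrier, counted from the separated molecules, rises by 2.7 kcal/mol on the way from the gas phase into a conductor-like polarizable continuum model of toluene, at B3LYP-D3(BJ)/def2-SVP, in electronic energy. Its other model completes the set: the barrier, counted from the separated molecules, rises by 2.6 kcal/mol on the way from the gas phase into the SMD (solvation model based on density) continuum model of toluene, at B3LYP-D3(BJ)/def2-SVP, in electronic energy.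

Where does the step lead? It ends at `C[C@]1(CC(F)(F)F)CN2CCC(=O)N2O1`. The step has an 18.4 kcal/mol reaction energy in electronic energy between the minima at the two ends of the path at ωB97M-V/def2-TZVP//B3LYP-D3(BJ)/def2-SVP in the gas phase. The path shows a 26.2 kcal/mol reaction energy in electronic energy between the minima at the two ends of the path at B3LYP-D3(BJ)/def2-SVP in the gas phase.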